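`C/C(=[N+](\C)[O-:4])[C:6]#[C:3]C`

A: Start with the ring of five atoms in which the bonds change at the saddle point. It runs from O4 through the nitrogen and the carbon that bears a methyl group, on to C6 and C3. The reactant is `C/C(=[N+](\C)[O-:4])[C:6]#[C:3]C`: O4 carries the formal negative charge, the nitrogen next to it the positive one, and the alkyne C3-C6 hangs on the carbon of the carbon-nitrogen double bond.

B: And O4 reaches for which alkyne carbon?

A: The outer one, C3, which bears a methyl group. C3-O4 forms, and that closes the ring. The whole step is `C/C(=[N+](\C)[O-:4])[C:6]#[C:3]C>>CC1=[C:6]=[C:3](C)[O:4]N1C`.

B: In the product as drawn, C6 holds two double bonds inside the ring, and the formal charges are gone. What happens to the triple bond?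

A: As drawn, C3-C6 drops to a double bond, C6 takes up a second double bond to its other neighbour, and the carbon-nitrogen double bond drops to a single bond.

B: One new bond, then. Where do the geometries come from?

A: The saddle point and the minima on both sides of it were all optimised at B3LYP-D3(BJ)/def2-SVP in the gas phase. The other two levels are single points on those structures.

B: Then the open questions are these. How does the barrier move when the level changes, and which way? And how high is it at each level?

A: A convention comes ahead of any energy: unless something else is named, an energy here is an electronic energy at B3LYP-D3(BJ)/def2-SVP in the gas phase, and a barrier is counted from the minimum at the reactant end of the path.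

B: Good. Shifts first, taking the two other levels one after another.

A: As the calculation has it, going from B3LYP-D3(BJ)/def2-SVP to M06-2X/def2-TZVP//B3LYP-D3(BJ)/def2-SVP, in electronic energy in the gas phase, raises the barrier, counted from the minimum at the reactant end of the path, by 2.8 kcal/mol.

B: And the remaining level?

A: There the calculation finds that going from B3LYP-D3(BJ)/def2-SVP to ωB97M-V/def2-TZVP//B3LYP-D3(BJ)/def2-SVP, in electronic energy in the gas phase, lowers the barrier, counted from the minimum at the reactant end of the path, by 1.1 kcal/mol.

B: Now the heights themselves, in the same order of levels.

A: For the closure of this ring the calculation finds that, on the geometries optimised at B3LYP-D3(BJ)/def2-SVP, the saddle point's and those of the minima on both sides, the barrier in electronic energy above the minimum at the reactant end of the path in the gas phase comes to 16.2 kcal/mol at B3LYP-D3(BJ)/def2-SVP, 18.9 kcal/mol at M06-2X/def2-TZVP and 15.1 kcal/mol at ωB97M-V/def2-TZVP.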